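`C[SiH2:1][CH2:8][C@@H:9](c1ccc(C#N)cc1)[F:2]>>C[SiH2:1][F:2].N#Cc1ccc([CH:9]=[CH2:8])cc1`

`CC(C)(C)[C@@H:9]([CH2:8][SiH2:1]C)[F:2]>>C[SiH2:1][F:2].CC(C)(C)[CH:9]=[CH2:8]`

The two reactions shown share their class: either one, taken from left to right as drawn, is a four-centre beta-elimination of a 2-substituted ethylsilane.

The single change between the two structures is the group on C9: a 4-cyanophenyl ring in the 4-cyanophenyl member, a tert-butyl group in the tert-butyl member. On the left-hand side of each reaction stands one molecule, a chain in which Si1, carrying a methyl group and two hydrogens, is bonded to the methylene carbon C8, and C8 to C9, which also bears F2. On the right-hand side stand two molecules. One, common to both members, is a silane whose Si1 carries F2 in place of the carbon chain. The other is an alkene with C8 as its methylene end and C9 as the carbon that holds the changed group. The right-hand side has a bond that the left-hand side lacks, Si1-F2. Gone from it are Si1-C8 and C9-F2. C8-C9, single on the left, is double on the right. The changed group sits directly on C9 on both sides, and C9 is one of the atoms whose bonds change. It is joined there through a ring carbon in the 4-cyanophenyl member, with the cyano group at the opposite ring position, and through its quaternary carbon in the tert-butyl member.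

The same structures, optimised at B3LYP-D3(BJ)/def2-SVP, are used for both kinds of energy, and the harmonic frequencies come from that level; two reaction energies within 1.0 kcal/mol of each other are too close to call; otherwise the more negative one is named as the lower; only the kind of energy changes; level and medium stay B3LYP-D3(BJ)/def2-SVP and the gas phase; for both members the reaction energy is taken between the separate, relaxed molecules of the two sides, right-hand side less left-hand side; in the free energies the temperature is 298.15 K and each molecule is an ideal gas at 1 atm; both reactions split one molecule into two; the entropy gained with the new free motion enters only the free energy, with a minus sign.

The reaction energies in electronic energy are -11.8 kcal/mol (the 4-cyanophenyl member) and -7.7 kcal/mol (the tert-butyl member): a difference of 4.1 kcal/mol, and the 4-cyanophenyl member lies lower.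

In free energy, -26.0 kcal/mol is computed as the reaction energy of the 4-cyanophenyl member, -21.9 kcal/mol as that of the tert-butyl member: a difference of 4.1 kcal/mol, and the 4-cyanophenyl member lies lower.

Run the tert-butyl member's reaction forwards and the 4-cyanophenyl member's backwards, on paper: the energy of that exchange is the tert-butyl member's reaction energy less the 4-cyanophenyl member's.

From electronic energy to free energy, -14.2 kcal/mol is the shift of the 4-cyanophenyl member's reaction energy and -14.2 kcal/mol that of the tert-butyl member's; the difference is +4.1 kcal/mol both times: unchanged to the tenth.

The count for this class covers 117 pairs built from 103 reactions: 0.3 kcal/mol is the median size of a difference's change, 13.4 kcal/mol that of a reaction energy's shift; in eight pairs out of ten the change is 0.6 kcal/mol or less; a lower member is named in electronic energy in 78 pairs; in free energy that member stays lower in 74, gives way in none, and the call is too close in 4; this pair was itself counted for the class.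

If a pair is a new one of this class, take the difference as it stands in electronic energy and use that value in free energy: eight pairs out of ten stay within 0.6 kcal/mol; the lower member stays the lower in 74 of 78 pairs that can be ranked; a difference changes by 0.3 kcal/mol in the median, a reaction energy on its own shifts by 13.4 kcal/mol: at least twice as much; whether the harmonic treatment is right in itself, these counts do not say.

The rule holds exactly here: the difference is the same to the tenth at both settings; the 4-cyanophenyl member stays the lower member, in electronic energy and in free energy.

How often such an estimate holds was counted on some computed cases of the class; for further cases it may hold less often.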